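Which groups sit at the reacting atoms? In the acyl azide `O=[C:2]([N:3]=[N+:7]=[N-:4])[CH2:5]CC(F)F`, C2 is a carbonyl carbon and bears the oxygen, N3 and the methylene carbon C5. N3 is the inner nitrogen of the azide group. It is bonded to N7, the central nitrogen with the formal positive charge, and N7 is bonded to the terminal N4 with the formal negative charge. C5 carries two hydrogens and a second methylene group, and that group carries the difluoromethyl group. Neither fluorine stands on a reacting atom.

What stands on the other side of the arrow? There are two molecules: dinitrogen, `[N:4]#[N:7]`, and the isocyanate `O=[C:2]=[N:3][CH2:5]CC(F)F`.

The step drawn here, read from left to right, is a Curtius rearrangement.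

Which bonds are lost and which are new? Two bonds break: C5-C2, between the methylene carbon and the carbonyl carbon, and N3-N7, between the inner and the central nitrogen of the azide group. One new bond forms in the same step, C5-N3.

Which bonds change their order as drawn? C2-N3 rises to a double bond, and N7-N4 rises to a triple bond.

What does each reacting atom bear in the products? C2 bears the oxygen and N3, with a double bond to each, and it has lost its bond to carbon. N3 bears C2 and C5, so the chain with its two fluorines now stands on nitrogen. N7 and N4 make up a molecule of their own. No atom in either product carries a formal charge.

Barriers from the reactant at its lowest located minimum, in electronic energy, in the gas phase, on geometries optimised at B3LYP-D3(BJ)/def2-SVP. This step's barrier is 32.5 kcal/mol at M06-2X/def2-TZVP and 28.4 kcal/mol at ωB97M-V/def2-TZVP: it moves by -4.1 kcal/mol. For that change the class's median is -3.8 kcal/mol over 203 steps computed alike; eight of ten lie between -4.3 kcal/mol and -3.4 kcal/mol; this step lies inside that span. A next step of this class computed alike: its barrier at M06-2X/def2-TZVP plus the class's median, give or take 0.5 kcal/mol, is what to expect at ωB97M-V/def2-TZVP: it held in eight of ten or more of these steps. For this step too the sum came within the allowance: 28.7 kcal/mol, 0.3 kcal/mol from its barrier at ωB97M-V/def2-TZVP.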